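A: Start with what sits on the ring as drawn. `C[Si](C)(C)[C@@H:8]1[C:5](=O)[CH:1]=[C:7]1F` has a four-membered ring. C8 carries the trimethylsilyl group, C5 is the carbonyl carbon, C1 carries one hydrogen and C7 carries a fluorine atom. In `C[Si](C)(C)[C@@H:8]1[C:5](=O)[CH:1]=[C:7]1C(F)F` a difluoromethyl group stands on C7, and nothing else in the molecule differs.

B: Which bond goes, and how close is the varied group to it?

A: C5-C8 breaks and the ring opens. C7 is bonded directly to C8, so the varied group stands next to one end of the breaking bond.

B: What would one expect for the barrier from the structures alone?

A: The forecaster pictured a transition state with the pi system spread over C1, C7 and the breaking bond. It reasoned that the fluorine could feed lone-pair density into that delocalized system. It argued that a difluoromethyl group would offer no such donation and would pull on C7 through the sigma frame. The forecaster also reasoned that the silyl group would swing toward the group on C7 and that the larger difluoromethyl group should pay more for this. It expected the fluoro member to have the lower barrier by a definite gap. The level is ωB97M-V/def2-TZVP//B3LYP-D3(BJ)/def2-SVP in the gas phase and the energies are given in electronic energy, unless something else is named; a barrier is counted from the reactant at its lowest located minimum. On the order of the two members: the blind forecast that the fluoro member would have the lower barrier holds: the barrier in electronic energy above the reactant at its lowest located minimum at ωB97M-V/def2-TZVP//B3LYP-D3(BJ)/def2-SVP in the gas phase for the fluoro member, 24.0 kcal/mol, is lower than that for the difluoromethyl member, 29.3 kcal/mol. The blind forecast of 2.0 kcal/mol for the gap by which the fluoro member would lie below the other, both barriers taken in electronic energy above the reactant at its lowest located minimum at ωB97M-V/def2-TZVP//B3LYP-D3(BJ)/def2-SVP in the gas phase, came out 3.3 kcal/mol too small.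

B: Set the two barriers against each other once more, from one member to the other.

A: Side by side, the barrier in electronic energy above the reactant at its lowest located minimum at ωB97M-V/def2-TZVP//B3LYP-D3(BJ)/def2-SVP in the gas phase of the fluoro member lies 5.3 kcal/mol below that of the difluoromethyl member.

B: Now the transition states. The varied group stands next to C8. What does the breaking bond look like in each member?

A: In the optimised structures, C5-C8 at the transition state of the difluoromethyl member, 2.10 Å, and that bond at the transition state of the fluoro member, 2.13 Å, are about the same.

B: Where do the two transition states stand on the path?

A: In the calculation, the transition state is central in both members.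

B: And where does the step end?

A: For the two open products, the reaction energy in electronic energy between the separate, relaxed molecules of the two sides at ωB97M-V/def2-TZVP//B3LYP-D3(BJ)/def2-SVP in the gas phase for the difluoromethyl member, -1.5 kcal/mol, is higher than that for the fluoro member, -3.8 kcal/mol.

B: What do the barriers look like at the level used for the geometries?

A: There, the barrier in electronic energy above the reactant at its lowest located minimum at B3LYP-D3(BJ)/def2-SVP in the gas phase for the difluoromethyl member, 26.1 kcal/mol, is higher than that for the fluoro member, 20.8 kcal/mol.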